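`C[C:4]#[CH:2].FC(F)O[BH:5]OC(F)F`

In the alkyne, C4 carries a methyl group and C2 carries one hydrogen, and the two carbons are joined by a triple bond. The boron atom B5 carries two difluoromethoxy groups, each bound through oxygen, and the hydrogen H5. The reaction as drawn is `C[C:4]#[CH:2].FC(F)O[BH:5]OC(F)F>>C[C:4](=[CH2:2])[B:5](OC(F)F)OC(F)F`. As drawn, from left to right, this step is a hydroboration of an alkyne by a free monomeric borane, boron and hydrogen adding to one side over four centres. Reading the two sides against each other, C4-B5 forms, C2-H5 forms and B5-H5 breaks, all in the same step. C4-C2, drawn as a triple bond in the alkyne, is drawn as a double bond in the product. Boron ends up on the carbon that bears the methyl group, and C2 becomes a methylene end.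

Three questions are open. How high is the saddle point between these two sides? How far does that number move when the kind of energy changes? Where does the step lead?

A number needs a convention: energies are given in electronic energy at ωB97M-V/def2-TZVP//B3LYP-D3(BJ)/def2-SVP in the gas phase and a barrier is counted from the separated molecules, unless something else is named. On that footing, the calculation assigns this step a barrier of 19.4 kcal/mol in electronic energy above the separated molecules at ωB97M-V/def2-TZVP//B3LYP-D3(BJ)/def2-SVP in the gas phase. Zero-point energy is the opening correction, and with it the step shows a barrier of 20.2 kcal/mol in electronic energy with zero-point energy above the separated molecules at ωB97M-V/def2-TZVP//B3LYP-D3(BJ)/def2-SVP in the gas phase. Going from electronic energy to electronic energy with zero-point energy at B3LYP-D3(BJ)/def2-SVP in the gas phase moves the barrier, counted from the separated molecules, by 0.8 kcal/mol: the two values count as about the same. Enthalpy comes next, with a barrier of 19.5 kcal/mol in enthalpy above the separated molecules at ωB97M-V/def2-TZVP//B3LYP-D3(BJ)/def2-SVP in the gas phase. Going from electronic energy to enthalpy at B3LYP-D3(BJ)/def2-SVP in the gas phase moves the barrier, counted from the separated molecules, by 0.1 kcal/mol: the two values count as about the same.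

The free energy of activation is the difference in Gibbs free energy between the transition state and the reactants in their chosen standard state. For the present saddle point, the calculation arrives at a barrier of 32.3 kcal/mol in free energy (harmonic, 1 atm) above the separated molecules at ωB97M-V/def2-TZVP//B3LYP-D3(BJ)/def2-SVP in the gas phase. Going from electronic energy to free energy (harmonic, 1 atm) at B3LYP-D3(BJ)/def2-SVP in the gas phase raises the barrier, counted from the separated molecules, by 12.9 kcal/mol. The treatment of the low modes is the next choice, and it leads to a barrier of 32.4 kcal/mol in free energy (low modes after Grimme, 1 atm) above the separated molecules at ωB97M-V/def2-TZVP//B3LYP-D3(BJ)/def2-SVP in the gas phase. Going from electronic energy to free energy (low modes after Grimme, 1 atm) at B3LYP-D3(BJ)/def2-SVP in the gas phase raises the barrier, counted from the separated molecules, by 13.0 kcal/mol. The standard state is the remaining choice, and the harmonic treatment then comes to a barrier of 30.4 kcal/mol in free energy (harmonic, 1 M) above the separated molecules at ωB97M-V/def2-TZVP//B3LYP-D3(BJ)/def2-SVP in the gas phase. Going from electronic energy to free energy (harmonic, 1 M) at B3LYP-D3(BJ)/def2-SVP in the gas phase raises the barrier, counted from the separated molecules, by 11.0 kcal/mol. With both choices made at once, the step shows a barrier of 30.5 kcal/mol in free energy (low modes after Grimme, 1 M) above the separated molecules at ωB97M-V/def2-TZVP//B3LYP-D3(BJ)/def2-SVP in the gas phase. Going from electronic energy to free energy (low modes after Grimme, 1 M) at B3LYP-D3(BJ)/def2-SVP in the gas phase raises the barrier, counted from the separated molecules, by 11.1 kcal/mol.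

The path ends in the product drawn above. The step has a reaction energy of -43.5 kcal/mol in electronic energy between the minima at the two ends of the path at B3LYP-D3(BJ)/def2-SVP in the gas phase. The step shows a reaction energy of -41.0 kcal/mol in electronic energy between the minima at the two ends of the path at ωB97M-V/def2-TZVP//B3LYP-D3(BJ)/def2-SVP in the gas phase.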